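Start with the groups that sit on the reacting atoms in `COC(=O)c1ccc([C:5](=[O:6])[SiH3:2])cc1>>COC(=O)c1ccc([C:5][O:6][SiH3:2])cc1`. As drawn, from left to right, this step is a 1,2-shift of silicon from carbon to oxygen in an acylsilane.

What do you see on C5? It has three partners in the reactant: the benzene ring, O6 through a double bond, and Si2 through a single bond. And what does Si2 carry besides C5? Three hydrogens, drawn on silicon on both sides of the arrow. O6 is bonded to C5 alone.

What lies next to C5? The benzene ring, and on that ring, para to C5, you find a methyl ester group: its carbonyl carbon is attached to the ring, and it ends in a methoxy group. The ester atoms carry no labels, and the group is drawn the same on both sides.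

Now, which bonds change? Three of them, all among the labelled atoms. Si2-O6 forms. Si2-C5 breaks. C5-O6 drops to a single bond.

Does anything else change? The bond between C5 and the ring is drawn single on both sides, and neither side has a formal charge. The two structures hold the same atoms, which makes reactant and product isomers.

What is new in the product? You find the Si2-O6 bond, and O6 now bears two single bonds, one to C5 and one to Si2. C5 now bears two bonds, one to the ring and one to O6.

In this class one molecule passes through the saddle point; level, geometries and harmonic frequencies: B3LYP-D3(BJ)/def2-SVP, gas phase; both barriers count from the reactant at its lowest located minimum. Added here is the change in zero-point energy, the energy that a molecule's vibrations keep even at absolute zero. A correction of -0.4 kcal/mol leads from 35.6 kcal/mol in electronic energy to 35.2 kcal/mol with zero-point energy. Four in five of 81 counted reactions of the class show a correction from -1.1 kcal/mol to -0.4 kcal/mol, median -0.7 kcal/mol. A margin of 0.4 kcal/mol around the electronic barrier less 0.7 kcal/mol took in at least four in five of these reactions: keep it for a further reaction. What the median correction gives here, 34.9 kcal/mol, misses the computed 35.2 kcal/mol by 0.3 kcal/mol: inside the margin.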